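Question: how does the barrier of the step `N[CH:7]=[CH2:6].C1[C:3](=[NH:8])[CH2:4]1>>N[CH:7]([CH3:6])[CH2:4]C[C:3]#[N:8]` move when the same stationary points are evaluated at other levels of theory?

Answer. At the saddle point the reacting atoms form a ring of six: C6, C7, C4, C3, N8 and H8. The ring can be traced from the drawn structures. The alkene `N[CH:7]=[CH2:6]` brings C7 and C6. The imine `C1[C:3](=[NH:8])[CH2:4]1` brings the ring carbon C4, the imine carbon C3, the nitrogen N8 and its hydrogen H8. Going round, C7-C4 forms and C4-C3 breaks, so the three-membered carbon ring of the imine opens. On the other side N8-H8 breaks and C6-H8 forms, which turns C6 into a methyl group. C7-C6 drops to a single bond. The nitrogen N8, freed of its hydrogen, ends up in the cyano group of the open-chain product `CC(N)CCC#N`.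

How high is the barrier of this step, and what do the other levels make of it? A convention comes in front of the energies: the level is B3LYP-D3(BJ)/def2-SVP in the gas phase and the energies are given in electronic energy, unless something else is named; a barrier is counted from the separated molecules. For the barriers the calculation gives this result: with the saddle point and the minima on both sides kept as optimised at B3LYP-D3(BJ)/def2-SVP, the barrier in electronic energy above the separated molecules in the gas phase comes to 32.9 kcal/mol at B3LYP-D3(BJ)/def2-SVP, 37.9 kcal/mol at B3LYP/def2-SVP and 41.6 kcal/mol at M06-2X/def2-TZVP.

How large is each shift against the level of the geometry? Starting with the level that keeps the same basis set, set against B3LYP-D3(BJ)/def2-SVP, B3LYP/def2-SVP//B3LYP-D3(BJ)/def2-SVP raises the barrier, counted from the separated molecules, by 4.9 kcal/mol, both in electronic energy in the gas phase. Turning then to the remaining level, set against B3LYP-D3(BJ)/def2-SVP, M06-2X/def2-TZVP//B3LYP-D3(BJ)/def2-SVP raises the barrier, counted from the separated molecules, by 8.7 kcal/mol, both in electronic energy in the gas phase.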